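The two molecules are `C[NH:6][C:11]#[N:1]` and `C[CH2:4][CH2:10][OH:2]`. In the first, N6 carries a methyl group, the hydrogen H6 and the cyano carbon C11, which is triply bonded to the terminal nitrogen N1. In the second, a three-carbon chain ends in a hydroxyl group: O2 bears H2 and sits on the methylene carbon C10, whose neighbour C4 is a methylene carbon next to a methyl group.

Which bonds must change? The products are `[CH2:10]=[O:2]`, `C[CH3:4]` and `C[N:6]=[C:11]=[NH:1]`. C4-H6 forms and H2-N1 forms. N6-H6 breaks, O2-H2 breaks and C10-C4 breaks. C10-O2 rises to a double bond, N6-C11 rises to a double bond, and the triple bond C11-N1 is drawn as a double bond in the product. At the transition state the reacting atoms form a ring of eight atoms.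

What would one expect from the structures alone? The forecaster reasoned that neither partner is charged or activated and that an ordinary carbon-carbon single bond has to be cut, so the barrier should be very large. It mistook H2 for the most acidic hydrogen, which is in fact the cyanamide hydrogen H6, and reasoned from this mistake that, with N1 the most basic site, the move of H2 to N1 should come before the rupture of C10-C4. The forecaster pictured negative charge gathering on O2 and pushing through C10 to expel C4. With the carbon-carbon bond expected to be mostly cut at the saddle point, the transition state should lie late. The forecaster concluded that hydrogen transfer and skeletal cleavage would be separate enough for the path to run in two stages over a single saddle point.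

Some conventions come before the numbers. For the energies, the level is B3LYP-D3(BJ)/def2-SVP in the gas phase and the energies are given in electronic energy, unless something else is named; a barrier is counted from the complex of the two partners. For the bonds, bond orders are Wiberg bond orders in the IAO basis and charges are IAO charges.

How high is the climb? The path's own top corresponds to a 76.8 kcal/mol barrier in electronic energy above the complex of the two partners at B3LYP-D3(BJ)/def2-SVP in the gas phase. A single-point energy on the same geometry gives an 84.7 kcal/mol barrier in electronic energy above the complex of the two partners at ωB97M-V/def2-TZVP//B3LYP-D3(BJ)/def2-SVP in the gas phase. On the height, the blind forecast of 72.0 kcal/mol for the barrier in electronic energy above the complex of the two partners at B3LYP-D3(BJ)/def2-SVP in the gas phase came out 4.8 kcal/mol too low.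

Where does the transition state lie, and where do the two hydrogens and the carbon-carbon bond stand there? This is the point to look at with all five bonds side by side: 46% into the stretch of the path in which the bonds change, the electronic energy at B3LYP-D3(BJ)/def2-SVP in the gas phase stands at 76.8 kcal/mol above the complex of the two partners; C4-H6 is 1.28 Å long (bond order 0.55), H2-N1 is 1.58 Å long (0.23), N6-H6 is 1.56 Å long (0.26), O2-H2 is 1.04 Å long (0.64), C10-C4 is 2.03 Å long (0.48). Regarding its position, the blind forecast that the transition state would be late does not hold: judged by how far the bond changes have come, the transition state is central.

Which of the changes come first? For the hydrogen on the amino side, along the path N6-H6 and C4-H6 change together. For the hydroxyl hydrogen, along the path O2-H2 and H2-N1 change together. Between the two pairs, along the path N6-H6 changes before H2-N1. Now to the carbon-carbon bond against the hydroxyl hydrogen: the blind forecast that H2-N1 would change before C10-C4 along the path does not hold: along the path H2-N1 lags behind C10-C4.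

Does the path divide into parts? The forecast that the path would run in two stages does not hold: the path runs in one stage.

What is left to do near the product end? The things to look at are H2 between O2 and N1, and the gap between C10 and C4: 97% into the stretch of the path in which the bonds change, the electronic energy at B3LYP-D3(BJ)/def2-SVP in the gas phase stands at 38.9 kcal/mol above the complex of the two partners; C4-H6 is 1.10 Å long (bond order 0.92), H2-N1 is 1.04 Å long (0.78), N6-H6 is 2.12 Å long (0.02), O2-H2 is 1.64 Å long (0.11), C10-C4 is 2.42 Å long (0.06).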